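The open chain `C#C/[CH:3]=[CH:4]/[CH:6]=[CH:8]\[CH:5]=[CH2:7]` carries an ethynyl group on C3, one end of a run of three conjugated double bonds, C3-C4, C6-C8 and C5-C7. The other end, C7, is an unsubstituted methylene carbon. The middle double bond is drawn cis, and the one next to the ethynyl group is drawn trans. In the product `C#C[C@H:3]1[CH:4]=[CH:6][CH:8]=[CH:5][CH2:7]1` a new bond C3-C7 closes a six-membered ring. C3-C4 drops to a single bond, as do C6-C8 and C5-C7. C4-C6 rises to a double bond, and so does C8-C5. C3 now has four single bonds, one of them to the ethynyl group, which is thereby separated from the ring's two double bonds.

From these structures the forecaster reasoned that the ethynyl group extends the conjugation of the open chain and stabilises it. It reasoned that this stabilisation would be lost once C3 becomes tetrahedral. The ring closure was therefore expected to release less energy than that of the unsubstituted triene. For the barrier, the forecaster assumed that the count from the extended conformer would include the cost of twisting the chain into the shape in which its ends can meet. The forecaster thought that conjugation to the ethynyl group would be weakened at the saddle point, so that the reactant would be stabilised relative to it. The barrier was thus expected to lie slightly above that of the parent triene.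

A convention is needed at this point: what follows is electronic energy at ωB97M-V/def2-TZVP on geometries from B3LYP-D3(BJ)/def2-SVP in the gas phase wherever nothing else is named, with each barrier counted from the reactant at its lowest located minimum. For the ring closure the calculation gives a 30.8 kcal/mol barrier in electronic energy above the reactant at its lowest located minimum at ωB97M-V/def2-TZVP//B3LYP-D3(BJ)/def2-SVP in the gas phase. On this height, the blind forecast of 32.0 kcal/mol for the barrier in electronic energy above the reactant at its lowest located minimum at ωB97M-V/def2-TZVP//B3LYP-D3(BJ)/def2-SVP in the gas phase was 1.2 kcal/mol too high, which counts as a hit. The product side comes out with a reaction energy of -15.4 kcal/mol in electronic energy between the separate, relaxed molecules of the two sides at ωB97M-V/def2-TZVP//B3LYP-D3(BJ)/def2-SVP in the gas phase. The blind forecast of -11.0 kcal/mol for the reaction energy in electronic energy between the separate, relaxed molecules of the two sides at ωB97M-V/def2-TZVP//B3LYP-D3(BJ)/def2-SVP in the gas phase was 4.4 kcal/mol too high.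

The same saddle point can be quoted from another starting point. Counted from where the path itself ends on the reactant side, the computed climb is a 22.6 kcal/mol barrier in electronic energy above the minimum at the reactant end of the path at ωB97M-V/def2-TZVP//B3LYP-D3(BJ)/def2-SVP in the gas phase.

Next comes the level of theory, with the geometries left untouched: keeping the structures of the saddle point and of the minima on both sides as B3LYP-D3(BJ)/def2-SVP gave them, the barrier in electronic energy above the reactant at its lowest located minimum in the gas phase is 29.4 kcal/mol at B3LYP-D3(BJ)/def2-SVP, 30.1 kcal/mol at B3LYP-D3(BJ)/def2-TZVP, 28.5 kcal/mol at PBE0-D3(BJ)/def2-TZVP, 31.4 kcal/mol at ωB97X-D/def2-TZVP and 30.8 kcal/mol at ωB97M-V/def2-TZVP. Each of these can be set against the level of the geometries. With the basis set changed alone, in electronic energy in the gas phase, the change from B3LYP-D3(BJ)/def2-SVP to B3LYP-D3(BJ)/def2-TZVP//B3LYP-D3(BJ)/def2-SVP moves the barrier, counted from the reactant at its lowest located minimum, by 0.6 kcal/mol, which counts as about the same. For the second functional, in electronic energy in the gas phase, the change from B3LYP-D3(BJ)/def2-SVP to PBE0-D3(BJ)/def2-TZVP//B3LYP-D3(BJ)/def2-SVP moves the barrier, counted from the reactant at its lowest located minimum, by 0.9 kcal/mol, which counts as about the same. For the third, in electronic energy in the gas phase, the change from B3LYP-D3(BJ)/def2-SVP to ωB97X-D/def2-TZVP//B3LYP-D3(BJ)/def2-SVP raises the barrier, counted from the reactant at its lowest located minimum, by 1.9 kcal/mol.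

The medium is the remaining variable. For the first continuum, going from the gas phase to a conductor-like polarizable continuum model of toluene at B3LYP-D3(BJ)/def2-SVP, in electronic energy, moves the barrier, counted from the reactant at its lowest located minimum, by 0.1 kcal/mol, which counts as about the same. As for the second, going from the gas phase to a conductor-like polarizable continuum model of acetonitrile at B3LYP-D3(BJ)/def2-SVP, in electronic energy, moves the barrier, counted from the reactant at its lowest located minimum, by 0.2 kcal/mol, which counts as about the same.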